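What is the barrier of the step `Fc1cc(F)cc([C@@H:11]2[CH:4]=[CH:7][CH2:6][CH:8]=[CH:2]2)c1>>Fc1cc(F)cc(-[c:11]2[cH:4][cH:7][cH:6][cH:8][cH:2]2)c1.[H][H]`, and how far does that barrier differ from level to level?

The bond to be made is H11-H6, and the bonds to be broken are H11-C11 and C6-H6. H11 is bonded to C11, the ring carbon that carries the difluorophenyl group, and H6 is bonded to C6, a methylene carbon of the same six-membered ring. C11 and C6 are joined through C4 and C7 on one side and through C2 and C8 on the other. C4-C7 and C8-C2 are the drawn double bonds of the ring, while C11-C4, C11-C2, C7-C6 and C6-C8 are its drawn single bonds. In the product all six of these bonds belong to an arene ring, and the two hydrogens have left as one molecule. As drawn, from left to right, this step is a loss of dihydrogen from a cyclohexa-1,4-diene to an arene.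

The saddle point and the minima on both sides were optimised at B3LYP-D3(BJ)/def2-SVP, and each other level is a single point on those geometries. How high does the saddle point stand above the reactant? What becomes of that number at another level? And what does the reaction energy come to? Energies are given in electronic energy at B3LYP-D3(BJ)/def2-SVP in the gas phase, unless something else is named, and a barrier is counted from the reactant at its lowest located minimum.

The shifts come first, beginning with the level that keeps the same basis set. In electronic energy in the gas phase, the change from B3LYP-D3(BJ)/def2-SVP to PBE0-D3(BJ)/def2-SVP//B3LYP-D3(BJ)/def2-SVP moves the barrier, counted from the reactant at its lowest located minimum, by 0.3 kcal/mol, which counts as about the same. The remaining level has another functional and another basis set. In electronic energy in the gas phase, the change from B3LYP-D3(BJ)/def2-SVP to ωB97X-D/6-311+G(d,p)//B3LYP-D3(BJ)/def2-SVP raises the barrier, counted from the reactant at its lowest located minimum, by 5.4 kcal/mol.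

Now the barriers themselves. Keeping the structures of the saddle point and of the minima on both sides as B3LYP-D3(BJ)/def2-SVP gave them, the barrier in electronic energy above the reactant at its lowest located minimum in the gas phase is 45.4 kcal/mol at B3LYP-D3(BJ)/def2-SVP, 45.1 kcal/mol at PBE0-D3(BJ)/def2-SVP and 50.8 kcal/mol at ωB97X-D/6-311+G(d,p).

The energy of the whole step, from the diene to the arene and dihydrogen, is the remaining question. The calculation gives a -5.1 kcal/mol reaction energy in electronic energy between the separate, relaxed molecules of the two sides at B3LYP-D3(BJ)/def2-SVP in the gas phase. Next comes a -0.5 kcal/mol reaction energy in electronic energy between the separate, relaxed molecules of the two sides at PBE0-D3(BJ)/def2-SVP//B3LYP-D3(BJ)/def2-SVP in the gas phase. The third value is a -0.4 kcal/mol reaction energy in electronic energy between the separate, relaxed molecules of the two sides at ωB97X-D/6-311+G(d,p)//B3LYP-D3(BJ)/def2-SVP in the gas phase.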